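The azide `COC[N:6]=[N+:2]=[N-:9]` carries one group: on N6 sits a methylene carbon, and that carbon bears a methoxy oxygen. N2 in the middle of the chain holds the positive formal charge and N9 at the open end the negative one, and N9 has no substituent. The partner `COC(=O)[C:4]#[N:1]` has a triple bond between C4 and N1. C4 bears the ester group, joined through its carbonyl carbon, and N1 has no substituent either.

The step as drawn is `COC[N:6]=[N+:2]=[N-:9].COC(=O)[C:4]#[N:1]>>COC[n:6]1[n:2][n:9][n:1][c:4]1C(=O)OC`. Two bonds form, N6-C4 and N9-N1. The product has a five-membered ring of four nitrogens and one carbon. N6 keeps its methylene group and C4 keeps its ester group, and these two atoms are neighbours on that ring.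

As drawn, from left to right, this step is a 1,3-dipolar cycloaddition of an organic azide to a cyano group.

The saddle point and the minima on both sides were optimised at B3LYP-D3(BJ)/def2-SVP in the gas phase. Every other level here is a single point on those structures. What does each change of level do to the barrier? What are the barriers themselves, and how far apart do the two sides of the step lie at each level? Throughout, energies are given in electronic energy at B3LYP-D3(BJ)/def2-SVP in the gas phase and a barrier is counted from the separated molecules, unless something else is named.

Take the shifts away from the geometry's own level one at a time. Two of the other levels are built on the functional of that level. For the one on another basis set, in electronic energy in the gas phase, the change from B3LYP-D3(BJ)/def2-SVP to B3LYP/6-31G(d)//B3LYP-D3(BJ)/def2-SVP raises the barrier, counted from the separated molecules, by 5.8 kcal/mol (this shift includes the effect of dropping the dispersion correction). For the one on the geometry's own basis set, in electronic energy in the gas phase, the change from B3LYP-D3(BJ)/def2-SVP to B3LYP/def2-SVP//B3LYP-D3(BJ)/def2-SVP raises the barrier, counted from the separated molecules, by 6.0 kcal/mol. Two further levels bring other functionals, each with a basis set of its own. For the first of these, in electronic energy in the gas phase, the change from B3LYP-D3(BJ)/def2-SVP to ωB97M-V/def2-TZVP//B3LYP-D3(BJ)/def2-SVP raises the barrier, counted from the separated molecules, by 5.4 kcal/mol. For the second, in electronic energy in the gas phase, the change from B3LYP-D3(BJ)/def2-SVP to ωB97X-D/6-311+G(d,p)//B3LYP-D3(BJ)/def2-SVP raises the barrier, counted from the separated molecules, by 5.7 kcal/mol.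

With the shifts told, what are the barriers themselves? In the same order of levels, with the geometry's own level at the head, keeping the structures of the saddle point and of the minima on both sides as B3LYP-D3(BJ)/def2-SVP gave them, the barrier in electronic energy above the separated molecules in the gas phase is 14.0 kcal/mol at B3LYP-D3(BJ)/def2-SVP, 19.8 kcal/mol at B3LYP/6-31G(d), 20.0 kcal/mol at B3LYP/def2-SVP, 19.4 kcal/mol at ωB97M-V/def2-TZVP and 19.7 kcal/mol at ωB97X-D/6-311+G(d,p).

Now the two ends of the step, reactants and product, each relaxed on its own. The geometry's own level gives a -37.7 kcal/mol reaction energy in electronic energy between the separate, relaxed molecules of the two sides at B3LYP-D3(BJ)/def2-SVP in the gas phase. Next in the order stands a -32.9 kcal/mol reaction energy in electronic energy between the separate, relaxed molecules of the two sides at B3LYP/6-31G(d)//B3LYP-D3(BJ)/def2-SVP in the gas phase. Then comes a -32.2 kcal/mol reaction energy in electronic energy between the separate, relaxed molecules of the two sides at B3LYP/def2-SVP//B3LYP-D3(BJ)/def2-SVP in the gas phase. The third of the single points gives a -38.7 kcal/mol reaction energy in electronic energy between the separate, relaxed molecules of the two sides at ωB97M-V/def2-TZVP//B3LYP-D3(BJ)/def2-SVP in the gas phase. The fourth gives a -38.5 kcal/mol reaction energy in electronic energy between the separate, relaxed molecules of the two sides at ωB97X-D/6-311+G(d,p)//B3LYP-D3(BJ)/def2-SVP in the gas phase.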